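In `C[C:4](=O)[O:8]/[C:2](C)=[CH:1]\[C:7](c1cccc(Cl)c1)=[O:9]>>C[C:4](=O)[O:9]/[C:7](c1cccc(Cl)c1)=[CH:1]\[C:2](C)=[O:8]`, one bond has to be made, O9-C4, and one has to be broken, O8-C4. As drawn, from left to right, this step is a 1,5-shift of an acyl group between the two oxygens of an enol ester of a 1,3-dicarbonyl compound. The reactant is built on a chain of three carbons, C2, C1 and C7. C2 carries a methyl group and the ester oxygen O8, and it is joined to C1 by a double bond. C1 is a methine carbon: beyond its two bonds in the chain it bears one hydrogen. C7 is a ketone carbon: it carries the carbonyl oxygen O9 and a phenyl ring with a chlorine atom meta to the point of attachment. As drawn, O8 and C7 stand on the same side of the double bond between C1 and C2. O8 is bonded to C4, the carbonyl carbon of an acetyl group, and C4 bears a methyl group and a carbonyl oxygen that carries no label. That carbonyl oxygen and the methyl group on C4 stay as they are in the product, as do the methyl group on C2, the hydrogen on C1 and the chlorophenyl ring on C7. C4 has O8 as its neighbour in the reactant and O9 in the product. Along the chain, four further bonds change order. The C1-C2 bond drops to a single bond and the C7-C1 bond rises to a double bond. The C2-O8 bond rises to a double bond and the O9-C7 bond drops to a single bond. In the product, O9 is the ester oxygen between C4 and C7, the new double bond C7-C1 has O9 and C2 on the same side, and O8 is the carbonyl oxygen of a methyl ketone at C2. In this class one molecule passes through the saddle point; level, geometries and harmonic frequencies: B3LYP-D3(BJ)/def2-SVP; an ideal gas, 298.15 K, 1 atm; barriers count from the reactant at its lowest located minimum. A Gibbs free energy of activation adds to the electronic barrier the changes in zero-point energy, thermal enthalpy and, times minus the temperature, entropy. 12.0 kcal/mol in electronic energy, 13.2 kcal/mol in free energy: a correction of +1.2 kcal/mol. One molecule keeps its translation and nearly all its rotation: the entropy term alone comes to +2.3 kcal/mol. In the 213 reactions counted for this class the median correction is +0.7 kcal/mol, four in five from -0.2 kcal/mol to +1.6 kcal/mol; here it lies inside that range. Adding 0.7 kcal/mol to the electronic barrier of each of these reactions gave the one in free energy to within 0.9 kcal/mol in at least four cases in five: the margin to keep. For this reaction the sum is 12.7 kcal/mol, the computed barrier 13.2 kcal/mol: a gap of 0.5 kcal/mol, inside the margin.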